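`C/[CH:5]=[CH:2]/[CH2:7][O:9]/[CH:1]=[CH:3]\C1CC1>>C[C@H:5]([CH:2]=[CH2:7])[C@H:3](C1CC1)[CH:1]=[O:9]`

`COC/[CH:3]=[CH:1]\[O:9][CH2:7]/[CH:2]=[CH:5]/C>>COC[C@@H:3]([C@H:5](C)[CH:2]=[CH2:7])[CH:1]=[O:9]`

The two reactions drawn here belong to one class: read from left to right, each is a Claisen-type [3,3]-sigmatropic rearrangement of an allyl vinyl or allyl aryl ether, sulfide or amine.

The cyclopropyl member and the methoxymethyl member share one working part, an open-chain ether with an alkene on each side of O9. On one side stands the allyl unit: C7 is the methylene carbon on O9, and it is bonded to C2, which is double-bonded to C5, with a methyl group on C5. On the other side stands the vinyl unit, with C1 on O9 and double-bonded to C3.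

Both reactions make the same changes. The new carbon-carbon bond C3-C5 forms, and O9-C7 breaks. C1-O9 rises to a double bond, C7-C2 rises to a double bond, C3-C1 drops to a single bond, and C2-C5 drops to a single bond.

The one changed group sits directly on C3, a reacting atom and one end of the new bond. The cyclopropyl member has a ring of three carbons there. The methoxymethyl member has a methylene carbon bearing a methoxy oxygen.

Each product is an aldehyde, with C1 as the carbonyl carbon and O9 as its oxygen. C3 carries C1, C5 and the changed group. C5 carries the methyl group and a terminal vinyl group made of C2 and C7.

A gap is called only where it is larger than 1.0 kcal/mol; the two barriers have the same kind of zero: the reactant at its lowest located minimum; both levels use one set of geometries, optimised at B3LYP-D3(BJ)/def2-SVP; the barriers are given in electronic energy, in the gas phase. At M06-2X/def2-TZVP the barrier is 37.4 kcal/mol for the cyclopropyl member and 36.2 kcal/mol for the methoxymethyl member: the two lie 1.2 kcal/mol apart, and the methoxymethyl member has the lower barrier. At ωB97M-V/def2-TZVP the calculation gives 36.0 kcal/mol for the cyclopropyl member and 35.3 kcal/mol for the methoxymethyl member; the gap, 0.7 kcal/mol, is too close to call. With the change of level the cyclopropyl member's barrier moves by -1.4 kcal/mol and the methoxymethyl member's by -0.9 kcal/mol; the gap between the two, counted as the methoxymethyl member's barrier less the cyclopropyl member's, changes from -1.2 kcal/mol to -0.7 kcal/mol, by 0.5 kcal/mol. Over 1,459 counted pairs, made of 1,490 reactions of this class, the sizes of the moves have these medians: 1.2 kcal/mol for a barrier, 0.2 kcal/mol for a gap; for eight of ten gaps the move is 0.4 kcal/mol or less; among the 820 pairs with a called gap at M06-2X/def2-TZVP the order is the same at ωB97M-V/def2-TZVP for 753, the other way round for none and too close to call for 67; this pair is among those counted. When a further pair of the class is taken up, the gap at ωB97M-V/def2-TZVP is usually found within 0.4 kcal/mol of the gap at M06-2X/def2-TZVP; a barrier by itself moves by 1.2 kcal/mol in the median, at least twice as far as a gap (0.2 kcal/mol); what is counted is what the change of level does to a pair's gap, not the error of either level. Here the gap moves by 0.5 kcal/mol, which is beyond the allowance of 0.4 kcal/mol; the order of the two is called at M06-2X/def2-TZVP and too close to call at ωB97M-V/def2-TZVP.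

How often such an estimate holds was counted on some computed cases of the class; for further cases it may hold less often.

Each member's transition state is a boat; the chair paths are not compared here.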